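Bonds to make and break in `Cl[c:5]1nc[cH:3][n:7][n:2]1.COc1ccccc1C[C:9]#[CH:8]>>COc1ccccc1C[c:9]1[c:5](Cl)nc[cH:3][cH:8]1.[N:7]#[N:2]`: C5-C9 and C3-C8 form, C5-N2 and N7-C3 break. Partner A is `Cl[c:5]1nc[cH:3][n:7][n:2]1`, which bears N2, C3, C5 and N7, and partner B is `[CH:8]#[C:9]Cc1ccccc1OC`, which bears C8 and C9. As drawn, from left to right, this step is a Diels-Alder reaction of a triazine or pyridazine with an alkyne in which dinitrogen leaves in the same kinetic step. From the saddle point the path followed at this level leads down to the aromatic ring and dinitrogen and passes the bicyclic adduct's geometry without stopping at a minimum.

Now the structures. Partner A is a six-membered ring with three nitrogens. Chlorine sits on C5, next to N2, and C3 carries a hydrogen, next to N7. N2 and N7 are bonded to each other and leave as dinitrogen. In partner B, C8 is the terminal alkyne carbon with its hydrogen, and C9 carries the methylene that links to the benzene ring with the methoxy group. In the product ring, C5 and C9 are neighbours, and so are C3 and C8, with the chlorine still on C5 and the methylene on C9.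

Open questions: how long are the four bonds at the saddle point, where does that point lie between the two ends, which partner hands over electrons, and what does each partner pay to bend into shape?

Lengths come next. The optimised saddle point has C5-C9 at 2.37 Å and C3-C8 at 2.03 Å and C5-N2 at 1.37 Å and N7-C3 at 1.39 Å at the transition state. For comparison, the path opens with C5-N2 measuring 1.33 Å at the reactant end of the path and N7-C3 measuring 1.33 Å. It closes with C5-C9 measuring 1.41 Å at the product end of the path and C3-C8 measuring 1.40 Å.

How far has each bond come? The charges are IAO charges and the bond orders are of Wiberg's kind, in the IAO basis, at B3LYP-D3(BJ)/def2-SVP. In the calculation, the bond order of C5-C9 at the transition state, 0.26, is smaller than that of C3-C8, 0.42. On the ring side, the bond order of C5-N2 at the transition state, 1.25, and that of N7-C3, 1.23, are about the same. On average the four forming and breaking bonds stand at 20% of their change in bond order at the transition state, and this is an early transition state. What about the sequence? The path runs in two stages through a single transition state, with no minimum between them. Along that route, along the path C3-C8 changes before N7-C3, and along the path C5-C9 changes before C5-N2. Along the path C5-N2 and N7-C3 change together.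

What moves at the saddle point? The computed structure has a single imaginary frequency of 507i cm-1, and of the stretching of the four forming and breaking bonds in the imaginary mode, C3-C8 makes up 64%. In the same mode, of the stretching of the four forming and breaking bonds in the imaginary mode, C5-C9 makes up 33%.

Which partner hands over electrons? Partner B has given up 0.11 e of charge at the transition state, and partner A has taken up 0.11 e of charge at the transition state. On the orbital side, the gap from the HOMO of partner A to the LUMO of partner B at B3LYP-D3(BJ)/def2-SVP, 6.7 eV, is larger than the gap from the HOMO of partner B to the LUMO of partner A at B3LYP-D3(BJ)/def2-SVP, 3.5 eV.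

Time for energies. What follows is electronic energy at ωB97X-D/def2-SVP on geometries from B3LYP-D3(BJ)/def2-SVP in the gas phase, with each barrier counted from the complex of the two partners, wherever nothing else is named. How high is the climb? The calculation gives a barrier of 29.2 kcal/mol above the complex of the two partners, in electronic energy at ωB97X-D/def2-SVP//B3LYP-D3(BJ)/def2-SVP in the gas phase.

What does the bending cost? For the two partners, the electronic distortion energy of partner A at B3LYP-D3(BJ)/def2-SVP in the gas phase, 21.8 kcal/mol, is larger than that of partner B, 12.8 kcal/mol. The 21.8 kcal/mol of electronic energy to distort partner A, the 12.8 kcal/mol of electronic energy to distort partner B and the electronic interaction energy of -16.9 kcal/mol between them add up to the barrier of 17.7 kcal/mol in electronic energy above the separated molecules at B3LYP-D3(BJ)/def2-SVP in the gas phase.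

Where does the step end? The path closes with a -101.8 kcal/mol reaction energy between the minima at the two ends of the path, in electronic energy at ωB97X-D/def2-SVP//B3LYP-D3(BJ)/def2-SVP in the gas phase.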